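A: Look at the neighbours of the reacting atoms in `C1(Cc2[c:2]c(c(cc2)Cl)N(C[CH:4]=[CH2:9])C(=O)[C@@H]([C@@H](C)C(F)(F)F)c2ccc(Cl)cc2)(C(=O)O)CC1>>C(=O)(N1c2c(Cl)ccc(CC3(C(O)=O)CC3)[c:2]2[C@H:4]([CH2:9])C1)[C@@H]([C@H](C(F)(F)F)C)c1ccc(Cl)cc1`. C2 is the ring carbon that carries the radical. On one side stands the ring carbon bearing the amide nitrogen; on the other stands the ring carbon bearing a methylene linked to a cyclopropane with a carboxylic acid group.

B: And the alkene?

A: C4 is its inner carbon, joined through a methylene to that same amide nitrogen. C9 is the terminal carbon, bearing two hydrogens. The acyl part of the amide carries a chlorophenyl group and a trifluoromethyl group.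

B: Which bonds change?

A: C4-C2 forms, and C9-C4 becomes single. In the product the unpaired electron sits on C9.

The drawing shows a five-membered ring closure by an aryl radical onto an allyl group.

B: How far apart are C4 and C2 at the transition state? And what happens to the alkene bond?

A: The optimised structures have C4-C2 at 2.27 Å at the saddle and C4-C2 at 1.53 Å at the end of the path. For the alkene bond, the calculation gives C9-C4 of length 1.32 Å at the start of the path, C9-C4 at 1.35 Å at the saddle and C9-C4 at 1.48 Å at the path's end.

B: How large is the barrier?

A: For the energies, barriers start from the minimum at the start of the path, in gas-phase electronic energy. Behind energies and structures stands a neural network potential named OrbMol v2. The computation finds a 7.7 kcal/mol barrier. One initial conformer stands behind the barrier.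

B: And where does the step finish?

A: This ring closure has a reaction energy that comes to -25.5 kcal/mol from start to end of the path. The potential approximates ωB97M-V with def2-TZVPD.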